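What sits on the reacting atoms? The diene `[CH2:7]=[CH:6][C:3](=[CH2:8])C` carries a methyl group on C3, an inner carbon of its four-carbon chain, and C7 and C8 are its two methylene ends. In `[CH2:5]=[CH:1]C(=O)OCC#N` the alkene carbon C1 bears an ester group whose oxygen is tied to a cyanomethyl group, and C5 is a bare methylene end.

Which bonds must change to reach `C[C:3]1=[CH:6][CH2:7][C@H:1](C(=O)OCC#N)[CH2:5][CH2:8]1`? C7-C1 forms and C8-C5 forms, so a six-membered carbon ring closes. C7-C6, C3-C8 and C1-C5 each drop to a single bond, and C6-C3 rises to a double bond. At the saddle point the reacting atoms form a ring of six atoms, endo, with the diene s-cis.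

How high would one put the climb from the structures alone? The forecaster reasoned that the ester group, conjugated with the alkene, pulls electron density from it, and that the cyanomethyl group pulls away still more. It reasoned that the methyl group on the diene adds electron density there. A pair of this kind should meet a barrier that is easy to cross. The forecaster expected a strong release of energy, since two pi bonds would be traded for two sigma bonds and a new ring.

A convention comes before any number: energies are given in electronic energy at ωB97M-V/def2-TZVP//B3LYP-D3(BJ)/def2-SVP in the gas phase, unless something else is named, and a barrier is counted from the separated molecules. For this saddle point the calculation gives a 13.6 kcal/mol barrier in electronic energy above the separated molecules at ωB97M-V/def2-TZVP//B3LYP-D3(BJ)/def2-SVP in the gas phase. The blind forecast of 17.0 kcal/mol for the barrier in electronic energy above the separated molecules at ωB97M-V/def2-TZVP//B3LYP-D3(BJ)/def2-SVP in the gas phase was 3.4 kcal/mol too high. The product side closes with a reaction energy in electronic energy between the separate, relaxed molecules of the two sides at ωB97M-V/def2-TZVP//B3LYP-D3(BJ)/def2-SVP in the gas phase that comes to -47.4 kcal/mol. On that second quantity, the blind forecast of -42.0 kcal/mol for the reaction energy in electronic energy between the separate, relaxed molecules of the two sides at ωB97M-V/def2-TZVP//B3LYP-D3(BJ)/def2-SVP in the gas phase was 5.4 kcal/mol too high.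

What does the kind of energy do to the same saddle point? Zero-point energy is the vibrational energy that a molecule keeps even in its lowest vibrational state. Including it, one finds a 15.3 kcal/mol barrier in electronic energy with zero-point energy above the separated molecules at ωB97M-V/def2-TZVP//B3LYP-D3(BJ)/def2-SVP in the gas phase. The enthalpy version is a 14.5 kcal/mol barrier in enthalpy above the separated molecules at ωB97M-V/def2-TZVP//B3LYP-D3(BJ)/def2-SVP in the gas phase. The next kind is a 28.9 kcal/mol barrier in free energy (harmonic, 1 atm) above the separated molecules at ωB97M-V/def2-TZVP//B3LYP-D3(BJ)/def2-SVP in the gas phase. For that step, going from electronic energy to free energy (harmonic, 1 atm) at B3LYP-D3(BJ)/def2-SVP in the gas phase raises the barrier, counted from the separated molecules, by 15.3 kcal/mol. Treating the low modes differently leads to a 29.2 kcal/mol barrier in free energy (low modes after Grimme, 1 atm) above the separated molecules at ωB97M-V/def2-TZVP//B3LYP-D3(BJ)/def2-SVP in the gas phase. With the other standard state the computed value is a 27.3 kcal/mol barrier in free energy (low modes after Grimme, 1 M) above the separated molecules at ωB97M-V/def2-TZVP//B3LYP-D3(BJ)/def2-SVP in the gas phase.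

What do other levels say on the same geometries? With the saddle point and the minima on both sides kept as optimised at B3LYP-D3(BJ)/def2-SVP, the barrier in electronic energy above the separated molecules in the gas phase comes to 5.9 kcal/mol at B3LYP-D3(BJ)/def2-SVP, 10.8 kcal/mol at M06-2X/6-311+G(d,p), 7.5 kcal/mol at PBE0-D3(BJ)/def2-TZVP and 13.6 kcal/mol at ωB97M-V/def2-TZVP. For one of them, set against B3LYP-D3(BJ)/def2-SVP, M06-2X/6-311+G(d,p)//B3LYP-D3(BJ)/def2-SVP raises the barrier, counted from the separated molecules, by 4.9 kcal/mol, both in electronic energy in the gas phase. For another, set against B3LYP-D3(BJ)/def2-SVP, PBE0-D3(BJ)/def2-TZVP//B3LYP-D3(BJ)/def2-SVP raises the barrier, counted from the separated molecules, by 1.6 kcal/mol, both in electronic energy in the gas phase.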